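Which bonds have to be made and broken here? Look at `C[S@@:2](=[O:7])[C@H:6]1CC[CH2:3]1>>C[S:2][OH:7].C1C[CH:3]=[CH:6]1`: H3-O7 has to form, H3-C3 and C6-S2 have to break, S2-O7 drops to a single bond, and C3-C6 rises to a double bond. As drawn, from left to right, this step is a sulfoxide syn elimination.

What do you have on the left? One neutral molecule, `C[S@@](=O)C1CCC1`, with no formal charge on any atom as drawn. Its sulfur, S2, carries three partners: a methyl group, the oxygen O7 and the ring carbon C6. S2 is also drawn with a defined configuration. The ring is a cyclobutane: four carbons joined by single bonds, with two unlabelled methylene carbons on the far side.

Now take the reacting atoms one at a time. What sits on C6? One hydrogen, the sulfur S2 and two ring neighbours, of which C3 is one. What sits on C3? Two hydrogens, a ring methylene carbon and C6. H3 is one of those two hydrogens, and the other has no bond that changes. What sits on O7? S2 alone, with no hydrogen at all on the left.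

Can you trace a path from H3 to O7 through the reactant? Yes: H3 is on C3, C3 is on C6, C6 is on S2, and S2 is on O7. The hydrogen that has to change partners and the sulfur group therefore stand on neighbouring ring carbons. The methyl group and the two unlabelled ring carbons have no bond that changes.

What comes out on the right? Two molecules. In `C[S:2][OH:7]`, the new bond is H3-O7: S2 now bears the methyl group and O7, and O7 bears the former H3. The other product, `[CH:3]1=[CH:6]CC1`, is still a four-membered ring. What is new in it is the double bond between C3 and C6, each of which now bears one hydrogen.

B3LYP-D3(BJ)/def2-SVP for energies, geometries and harmonic frequencies alike, an ideal gas at 298.15 K and 1 atm; in this class one molecule passes through the saddle point, and barriers count from the reactant at its lowest located minimum. From electronic to Gibbs free energy a barrier adds three changes: zero-point energy, thermal enthalpy, and entropy times minus the temperature. In electronic energy 27.5 kcal/mol, in free energy 23.7 kcal/mol: this reaction's correction comes to -3.8 kcal/mol. 66 reactions counted for the class: a median correction of -4.0 kcal/mol, four in five between -4.8 kcal/mol and -3.1 kcal/mol; here it lies inside that range. A margin of 0.9 kcal/mol around the electronic barrier less 4.0 kcal/mol took in at least four in five of these reactions: keep it for a further reaction. 27.5 kcal/mol less 4.0 kcal/mol leaves 23.5 kcal/mol; computed: 23.7 kcal/mol; the gap, 0.2 kcal/mol, lies inside the margin. A basis as small as def2-SVP describes oxidised sulfur poorly. B3LYP-D3(BJ)/def2-SVP puts this step's electronic barrier too low: on the same geometries ωB97M-V/def2-TZVP gives 39.8 kcal/mol.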